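`C[C:3]1(C)[CH:8]=[CH:6][C:9](C(F)F)=[CH:1][S:5]1>>C[C:3](C)=[CH:8]/[CH:6]=[C:9](/C(F)F)[CH:1]=[S:5]`

`CC[C:9]1=[CH:1][S:5][C:3](C)(C)[CH:8]=[CH:6]1>>CC/[C:9]([CH:1]=[S:5])=[CH:6]/[CH:8]=[C:3](C)C`

The pair shown is made of two reactions of a single class: from left to right as drawn, a six-electron ring opening of a 2H-thiopyran, in which the bond from sulfur to the saturated ring carbon breaks, to an open-chain thiocarbonyl compound with a cis middle double bond each time.

Both the difluoromethyl member and the ethyl member share one labelled framework: a six-membered ring of S5, C1, C9, C6, C8 and C3, with two methyl groups on the saturated ring carbon C3. On the left-hand side of each reaction, this ring has its double bonds at C8-C6 and C9-C1, and S5 is joined by single bonds to C1 and C3. On the right-hand side stands an open chain, with the two methyl groups on C3 at one end and S5 at the other. In both reactions S5-C3 breaks, and the ring is gone. C3-C8, C6-C9 and S5-C1 each rise to a double bond, while C8-C6 and C9-C1 each drop to a single bond. The one group that is changed stands on C9: a difluoromethyl group in the difluoromethyl member, an ethyl group in the ethyl member. It therefore sits on an atom whose bonds change. On the left-hand side, C9 carries the group and is double-bonded to C1. On the right-hand side, C9 carries the group and is double-bonded to C6. C9 is bonded to neither end of S5-C3.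

Structures are not part of the comparison: reactants and products are those of B3LYP-D3(BJ)/def2-SVP, and so are the harmonic frequencies; both reaction energies are defined alike: the difference between the reactant and the product, each at its lowest located minimum, with the left-hand side subtracted; only the kind of energy changes; level and medium stay B3LYP-D3(BJ)/def2-SVP and the gas phase; a difference of 1.0 kcal/mol or less is too close to call; above that, the lower reaction energy is the more negative or less positive one; each free energy is that of ideal gases at 1 atm and 298.15 K. The difluoromethyl member's reaction energy in electronic energy amounts to 12.2 kcal/mol, the ethyl member's to 10.5 kcal/mol, so that the ethyl member lies 1.7 kcal/mol lower. Taken in free energy, the reaction energy is 9.5 kcal/mol in the difluoromethyl member's case and 7.7 kcal/mol in the ethyl member's; the difference comes to 1.8 kcal/mol, and the lower value belongs to the ethyl member. The difference, the ethyl member's reaction energy less the difluoromethyl member's, is itself a reaction energy: that of a formal exchange, the ethyl member's reaction run forwards and the difluoromethyl member's run backwards. As the kind of energy changes, the difluoromethyl member's reaction energy shifts by -2.7 kcal/mol, the ethyl member's by -2.8 kcal/mol; the difference between the two changes by 0.1 kcal/mol, from -1.7 kcal/mol to -1.8 kcal/mol. From 205 reactions of this class 222 pairs were formed and counted: a pair's difference changes by a median of 0.3 kcal/mol, against 2.8 kcal/mol for a reaction energy alone, both as sizes; in eight pairs out of ten the change is 0.6 kcal/mol or less; of 181 pairs with a lower member in electronic energy, that member is still the lower in free energy in 171, the other one in none, and the call is too close in 10; that count includes this pair. Given a further pair from this class, the difference in free energy can be put equal to the one in electronic energy, a rule that is off by 0.6 kcal/mol or less eight times out of ten; in 171 of the 181 ranked pairs the lower member stays the same; the 0.3 kcal/mol of a difference compares with 2.8 kcal/mol for a reaction energy on its own: at least double; the 0.6 kcal/mol reflects how the differences scatter, not how accurate the harmonic treatment is. For this pair the rule is off by 0.1 kcal/mol, a miss within the 0.6 kcal/mol that covers eight pairs in ten; and the ethyl member keeps the lower reaction energy from electronic energy to free energy.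

How often such an estimate holds was counted on some computed cases of the class; for further cases it may hold less often.

With the geometries unchanged, a better level, ωB97M-V/def2-TZVP, gives electronic reaction energies of +19.1 kcal/mol for the difluoromethyl member and +17.5 kcal/mol for the ethyl member.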